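Which groups sit on or next to the reacting atoms? The reactant, `O=[N+]([O-])c1cccc([C:3]2=[CH:2][CH2:1][S:7][CH:6]=[CH:8]2)c1`, has a six-membered ring of five carbons and one sulfur, S7. S7 has two ring neighbours: C1, a methylene carbon with two hydrogens, and C6, a carbon with one hydrogen. C1 is bonded to C2, a carbon with one hydrogen, and C2 is double-bonded to C3. C3 carries the only substituent on this ring, a phenyl ring with a nitro group in the meta position. C3 is also joined to C8, a carbon with one hydrogen, and C8 is double-bonded to C6.

What stands on the other side of the arrow? The product is `O=[N+]([O-])c1cccc(/[C:3]([CH:2]=[CH2:1])=[CH:8]/[CH:6]=[S:7])c1`. As drawn, from left to right, this step is a six-electron ring opening of a 2H-thiopyran, in which the bond from sulfur to the saturated ring carbon breaks, to an open-chain thiocarbonyl compound with a cis middle double bond.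

Which bonds are gone, and which are new? S7-C1 breaks. No atom takes a new partner: each new double bond joins two atoms already bonded in the reactant. S7-C6 rises to a double bond. C8-C6 drops to a single bond, and C3-C8 rises to a double bond. C2-C3 drops to a single bond, and C1-C2 rises to a double bond.

What sits at the reacting atoms in the product? S7 has one neighbour, C6, and C6 is the thiocarbonyl carbon, with one hydrogen. C1 is a methylene end, and with C2 it forms a vinyl group on C3. The six former ring atoms make up a chain with S7 and C1 at its two ends, and three double bonds alternate along it.

By reaction energy is meant the difference between the reactant and the product, each at its lowest located minimum; the two levels differ in how the energy is computed, not in the structures: the geometries are those of B3LYP-D3(BJ)/def2-SVP; electronic energies in the gas phase are used throughout. This step's reaction energy is 19.1 kcal/mol at M06-2X/def2-TZVP and 20.4 kcal/mol at ωB97M-V/def2-TZVP: the reaction energy shifts by +1.3 kcal/mol. In this class, with 290 steps counted, shifts run from +0.8 kcal/mol to +1.7 kcal/mol in eight cases of ten, with a median of +1.4 kcal/mol; this step, one of those counted, lies inside that span. For a further step in this class, the reaction energy at ωB97M-V/def2-TZVP is estimated as the one at M06-2X/def2-TZVP plus 1.4 kcal/mol, usually to within 0.6 kcal/mol, that span's farthest reach from its median; that margin is on the change of level alone. This step by the rule: 19.1 kcal/mol plus 1.4 kcal/mol comes to 20.5 kcal/mol, where ωB97M-V/def2-TZVP gives 20.4 kcal/mol; the difference, 0.1 kcal/mol, is inside the margin.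

How often such an estimate holds was counted on some computed cases of the class; for further cases it may hold less often.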